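In `CC[C:1](=[C:3]=[O:5])[C:6](C)=[O:2].C[CH:8]=[O:4]>>CC[C:1]1=[C:6](C)[O:2][C@@H:8](C)[O:4][C:3]1=[O:5]`, the bonds that have to be made are O2-C8 and C3-O4. As drawn, from left to right, this step is a [4+2] cycloaddition of an alpha-oxoketene with a carbonyl compound to a 1,3-dioxin-4-one. In the alpha-oxoketene `CC[C:1](=[C:3]=[O:5])[C:6](C)=[O:2]`, C1 bears an ethyl group, the ketene carbon C3 with its oxygen O5, and the acetyl carbon C6, which holds a methyl group and the carbonyl oxygen O2. The second molecule, `C[CH:8]=[O:4]`, is acetaldehyde: its carbonyl carbon C8 holds a methyl group and a hydrogen atom and is double-bonded to O4. O2-C8 joins the acetyl oxygen to the aldehyde carbon, and C3-O4 joins the aldehyde oxygen to the ketene carbon. O2-C6, C8-O4 and C1-C3 each drop to a single bond, and C6-C1 rises to a double bond. The product `CC[C:1]1=[C:6](C)[O:2][C@@H:8](C)[O:4][C:3]1=[O:5]` has a six-membered ring of C1, C6, O2, C8, O4 and C3. In that ring, C3 is the carbonyl carbon of a cyclic ester, with O5 as its double-bonded oxygen. C8 carries O2, O4, a methyl group and a hydrogen atom, and it is a stereocentre, drawn with one defined configuration. Every barrier here is an electronic energy at B3LYP-D3(BJ)/def2-SVP; a solvent model enters by single points alone, on the geometries optimised in the gas phase; every barrier is taken from the separated molecules. From the gas phase to a conductor-like polarizable continuum model of toluene this step's barrier goes from 2.1 kcal/mol to 3.7 kcal/mol; the shift with the change of medium is +1.6 kcal/mol. In the class as counted, 86 steps, a median shift of +1.4 kcal/mol is found, and a span of +0.6 kcal/mol to +1.8 kcal/mol for eight of ten; this step belongs to those counted and lies within that span. With a further step of the class in view, to get the barrier in the conductor-like model of toluene, add 1.4 kcal/mol to the one in the gas phase, the margin being 0.8 kcal/mol, the span's greatest distance from the median; that margin is on the change of medium alone; the margin of this class is larger than half of its median shift (0.8 kcal/mol against 1.4 kcal/mol): in eight of ten counted steps the barrier shifts the same way, by +0.6 kcal/mol at one end and +1.8 kcal/mol at the other. On the present step 2.1 kcal/mol plus 1.4 kcal/mol comes out at 3.5 kcal/mol; in the conductor-like model of toluene the calculation finds 3.7 kcal/mol; the gap, 0.2 kcal/mol, lies inside the margin; without the 1.4 kcal/mol of the rule the gap is 1.6 kcal/mol.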